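Start with what is drawn. The diene `C[C:8]1=[CH:3]C[CH:9]=[CH:2]1` is a five-membered ring whose two double bonds run C3-C8 and C2-C9, with a methyl group on C8 and a methylene group joining C3 to C9. The other reactant, `C[CH:4]=[O:5]`, has a methyl group on the carbonyl carbon C4, next to O5. C3-C4 forms and C9-O5 forms. C3-C8 drops to a single bond, C2-C9 drops to a single bond and C4-O5 drops to a single bond, while C8-C2 rises to a double bond. The result is the bicyclic ether `CC1=C[C@@H]2C[C@H]1[C@H](C)O2`, reached through an endo transition state in which the reacting atoms make a ring of six.

The forecaster reasoned that the aldehyde has nothing beyond the carbonyl group itself to help it react. It reasoned that the carbonyl double bond is costly to open, so the climb should exceed that of an activated all-carbon partner. For the reaction energy the forecaster argued that the same cost, a weak new ether link and the bicyclic frame should leave the product only somewhat below the starting materials.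

For everything that comes next, the level is ωB97M-V/def2-TZVP//B3LYP-D3(BJ)/def2-SVP in the gas phase and the energies are given in electronic energy, unless something else is named; a barrier is counted from the separated molecules. In that convention the calculation gives a barrier in electronic energy above the separated molecules at ωB97M-V/def2-TZVP//B3LYP-D3(BJ)/def2-SVP in the gas phase that comes to 20.4 kcal/mol. On the height of the climb, the blind forecast of 26.5 kcal/mol for the barrier in electronic energy above the separated molecules at ωB97M-V/def2-TZVP//B3LYP-D3(BJ)/def2-SVP in the gas phase lies 6.1 kcal/mol over the calculated value. The blind forecast of -12.0 kcal/mol for the reaction energy in electronic energy between the separate, relaxed molecules of the two sides at ωB97M-V/def2-TZVP//B3LYP-D3(BJ)/def2-SVP in the gas phase lies 0.1 kcal/mol under the calculated value and counts as a hit.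

Now the kind of energy. With vibrations counted in, the same saddle point shows a barrier in electronic energy with zero-point energy above the separated molecules at ωB97M-V/def2-TZVP//B3LYP-D3(BJ)/def2-SVP in the gas phase that comes to 23.0 kcal/mol. Next comes a barrier in enthalpy above the separated molecules at ωB97M-V/def2-TZVP//B3LYP-D3(BJ)/def2-SVP in the gas phase that comes to 21.9 kcal/mol. The free energy of activation is the difference in free energy between the saddle point and the starting molecules, the quantity that enters a rate. Here the computed value is a barrier in free energy (harmonic, 1 atm) above the separated molecules at ωB97M-V/def2-TZVP//B3LYP-D3(BJ)/def2-SVP in the gas phase that comes to 35.6 kcal/mol. Treating the soft vibrations differently yields a barrier in free energy (low modes after Grimme, 1 atm) above the separated molecules at ωB97M-V/def2-TZVP//B3LYP-D3(BJ)/def2-SVP in the gas phase that comes to 36.0 kcal/mol. Changing the standard state leaves a barrier in free energy (harmonic, 1 M) above the separated molecules at ωB97M-V/def2-TZVP//B3LYP-D3(BJ)/def2-SVP in the gas phase that comes to 33.7 kcal/mol.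

Then the method, on the same geometries: the barrier in electronic energy above the separated molecules in the gas phase, always with the saddle point and the minima on both sides as optimised at B3LYP-D3(BJ)/def2-SVP, comes to 16.9 kcal/mol at B3LYP-D3(BJ)/def2-SVP, 19.7 kcal/mol at M06-2X/6-311+G(d,p), 13.9 kcal/mol at PBE0-D3(BJ)/def2-SVP, 16.5 kcal/mol at PBE0-D3(BJ)/def2-TZVP and 20.4 kcal/mol at ωB97M-V/def2-TZVP. Measured against the geometry's own method, going from B3LYP-D3(BJ)/def2-SVP to M06-2X/6-311+G(d,p)//B3LYP-D3(BJ)/def2-SVP, in electronic energy in the gas phase, raises the barrier, counted from the separated molecules, by 2.8 kcal/mol. Likewise, going from B3LYP-D3(BJ)/def2-SVP to PBE0-D3(BJ)/def2-SVP//B3LYP-D3(BJ)/def2-SVP, in electronic energy in the gas phase, lowers the barrier, counted from the separated molecules, by 3.0 kcal/mol. Solvent models come at the end: going from the gas phase to the SMD (solvation model based on density) continuum model of acetonitrile at B3LYP-D3(BJ)/def2-SVP, in electronic energy, raises the barrier, counted from the separated molecules, by 1.3 kcal/mol. For the other solvent, going from the gas phase to the SMD (solvation model based on density) continuum model of toluene at B3LYP-D3(BJ)/def2-SVP, in electronic energy, raises the barrier, counted from the separated molecules, by 1.3 kcal/mol.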